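Student: How high is the barrier of this step? `O=c1[nH]c(-c2ccc(F)cc2)c([c:5]c1OC[CH:3]=[CH2:2])-c1ccc(F)cc1>>c1(F)ccc(-c2[c:5]3c(OC[C@H:3]3[CH2:2])c([nH]c2-c2ccc(F)cc2)=O)cc1`

Tutor: Let us read the structures, beginning with C5. In the reactant, C5 is a ring carbon carrying neither hydrogen nor substituent, and it is the radical centre. Its two ring neighbours differ: one bears a fluorophenyl group, the other bears the oxygen of the allyl group. Around the rest of the six-membered ring stand a second fluorophenyl group, a nitrogen carrying hydrogen and a carbonyl group. The oxygen is linked through a methylene group to C3, and C3 is double-bonded to the terminal carbon C2. No bond breaks in the drawing. In the product, C3-C5 is a new bond, C2-C3 becomes a single bond, and C2 is a methylene group carrying the unpaired electron. The step is an attack of an aryl radical on an allyl group that makes a five-membered ring.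

Two questions are open before any energy. How far apart are C3 and C5 in the transition state? And how does C2-C3 look there, beside its length on the two sides? The computed saddle point shows C3-C5 of length 2.33 Å at the saddle, together with C2-C3 of length 1.34 Å at the transition state. For the alkene bond, the calculation yields C2-C3 of length 1.32 Å at the reactant end of the path. On the other side of the step stand a C2-C3 distance of 1.48 Å at the product end and a C3-C5 distance of 1.53 Å at the end of the path.

Now the energies: values are gas-phase free energy (298 K, 1 atm, low modes after Grimme), measured from the reactant-side minimum. Behind both geometries and energies stands a neural network potential, OrbMol v2. How high is the climb, then? This closure has a barrier of 2.7 kcal/mol. And where does the step finish? The calculation arrives at a reaction energy that comes to -30.8 kcal/mol between the two end minima. The barrier belongs to a single starting conformer. The potential approximates ωB97M-V/def2-TZVPD.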